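`c1ccc([C:6]#[N+:8][N-:7][C:2](c2ccco2)=[CH2:5])cc1`

A phenyl group on C6 and a furan ring on C2 are the substituents that stand at the reacting atoms in `c1ccc([C:6]#[N+:8][N-:7][C:2](c2ccco2)=[CH2:5])cc1>>c1ccc([C:6]2=[N:8][N:7]=[C:2](c3ccco3)[CH2:5]2)cc1`. As drawn, from left to right, this step is a 1,5-electrocyclisation of an N-vinyl nitrile imine. The reactant is an open chain of five atoms, C6, N8, N7, C2 and C5, with the two rings hanging from it. C6 carries the phenyl group and is joined by a triple bond to N8, which bears a formal positive charge. N7, the next atom along the chain, bears a formal negative charge and is joined by a single bond to C2. C2 holds the furan ring, attached through the furan carbon next to the ring oxygen, and is joined by a double bond to C5. C5 is a methylene end, with two hydrogens and no other group. The phenyl and furan rings stand outside the bond changes as drawn, and each appears unaltered on the right of the arrow. One bond forms: C6-C5, between the two ends of the chain. The other changes are changes of order. C2-C5 drops to a single bond, N7-C2 rises to a double bond, and C6-N8, a triple bond in the reactant, is a double bond in the product. The product has a new ring of five atoms, closed by C6-C5, in which C5 is a methylene bound to two ring carbons, C6 bears the phenyl group, C2 bears the furan ring, and the two formal charges are gone. Gas phase, electronic energies, barriers from the reactant at its lowest located minimum; the geometries come from B3LYP-D3(BJ)/def2-SVP. From M06-2X/def2-TZVP to ωB97M-V/def2-TZVP this step's barrier goes from 18.2 kcal/mol to 13.3 kcal/mol: by -4.9 kcal/mol. The 100 steps of its class computed alike show -4.1 kcal/mol in the median for that change, eight of ten between -5.1 kcal/mol and -3.7 kcal/mol: this step lies inside that span. For a next step of this class computed alike: add the class's median to the barrier at M06-2X/def2-TZVP and allow for 1.0 kcal/mol: in eight of ten or more of these steps the sum lay that near the barrier at ωB97M-V/def2-TZVP. For this step too the sum came within the allowance: 14.1 kcal/mol, 0.8 kcal/mol from its barrier at ωB97M-V/def2-TZVP; taken as it is, the barrier at M06-2X/def2-TZVP misses that at ωB97M-V/def2-TZVP by 4.9 kcal/mol; this step is one of the 100 steps counted.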